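`COC(=O)C[C:3]#[N+:5][CH-:6][C:2](C(C)(C)C)=[O:9]`

Which bonds have to be made and broken here, with C3-O9 as the place to start? You can read them off the step as drawn: `COC(=O)C[C:3]#[N+:5][CH-:6][C:2](C(C)(C)C)=[O:9]>>COC(=O)C[c:3]1[n:5][cH:6][c:2](C(C)(C)C)[o:9]1`. One bond forms, C3-O9, and no bond breaks. What else changes in the drawing? C2-O9 drops to a single bond, C6-C2 rises to a double bond, and C3-N5, triple in the reactant, is a ring bond in the product. N5 carries a formal plus charge and C6 a formal minus charge in the reactant; the product carries neither. The ester group stays on its methylene at C3, the tert-butyl group stays on C2, and the new ring has five atoms: C3, N5, C6, C2 and O9. As drawn, from left to right, this step is a ring closure of a C-acyl nitrile ylide to an oxazole.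

Where was the geometry found? The saddle point and the minima on both sides were optimised at B3LYP-D3(BJ)/def2-SVP, and every other level you meet today is a single point on those geometries. That leaves two open questions for you. What does going to each other level do to the barrier, and how high is the barrier at each of them? Here the level is B3LYP-D3(BJ)/def2-SVP in the gas phase, energies are told in electronic energy and a barrier is measured from the reactant at its lowest located minimum, save where something else is named.

Take the shifts in the order the names suggest. Hold the basis set: from B3LYP-D3(BJ)/def2-SVP to B3LYP/def2-SVP//B3LYP-D3(BJ)/def2-SVP the barrier, counted from the reactant at its lowest located minimum, moves by 0.9 kcal/mol: the two values count as about the same; both barriers are in electronic energy in the gas phase. Now hold the functional and change the basis set: from B3LYP-D3(BJ)/def2-SVP to B3LYP-D3(BJ)/6-31G(d)//B3LYP-D3(BJ)/def2-SVP the barrier, counted from the reactant at its lowest located minimum, moves by 0.6 kcal/mol: the two values count as about the same; both barriers are in electronic energy in the gas phase. What about another functional with another basis set? From B3LYP-D3(BJ)/def2-SVP to M06-2X/def2-TZVP//B3LYP-D3(BJ)/def2-SVP the barrier, counted from the reactant at its lowest located minimum, moves by 0.6 kcal/mol: the two values count as about the same; both barriers are in electronic energy in the gas phase. And one further level? From B3LYP-D3(BJ)/def2-SVP to ωB97X-D/6-311+G(d,p)//B3LYP-D3(BJ)/def2-SVP the barrier, counted from the reactant at its lowest located minimum, moves by 0.1 kcal/mol: the two values count as about the same; both barriers are in electronic energy in the gas phase.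

How high is the barrier itself? Go through the levels once again in that order: on the geometries optimised at B3LYP-D3(BJ)/def2-SVP, the saddle point's and those of the minima on both sides, the barrier in electronic energy above the reactant at its lowest located minimum in the gas phase comes to 1.6 kcal/mol at B3LYP-D3(BJ)/def2-SVP, 2.5 kcal/mol at B3LYP/def2-SVP, 1.0 kcal/mol at B3LYP-D3(BJ)/6-31G(d), 2.2 kcal/mol at M06-2X/def2-TZVP and 1.5 kcal/mol at ωB97X-D/6-311+G(d,p).

What about the reaction energies? For the level of the optimisation, the calculation has a reaction energy of -41.5 kcal/mol at B3LYP-D3(BJ)/def2-SVP in the gas phase, in electronic energy, between the reactant and the product, each at its lowest located minimum. Next comes a reaction energy of -42.9 kcal/mol at B3LYP/def2-SVP//B3LYP-D3(BJ)/def2-SVP in the gas phase, in electronic energy, between the reactant and the product, each at its lowest located minimum. After that you have a reaction energy of -43.0 kcal/mol at B3LYP-D3(BJ)/6-31G(d)//B3LYP-D3(BJ)/def2-SVP in the gas phase, in electronic energy, between the reactant and the product, each at its lowest located minimum. Then stands a reaction energy of -49.2 kcal/mol at M06-2X/def2-TZVP//B3LYP-D3(BJ)/def2-SVP in the gas phase, in electronic energy, between the reactant and the product, each at its lowest located minimum. The list closes with a reaction energy of -48.0 kcal/mol at ωB97X-D/6-311+G(d,p)//B3LYP-D3(BJ)/def2-SVP in the gas phase, in electronic energy, between the reactant and the product, each at its lowest located minimum.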